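Start with what is drawn. The reactant `C1CCC([C:7]([O:9][CH2:5][CH:2]=[CH2:6])=[CH2:3])C1` is an allyl vinyl ether. O9 sits between C7 on the vinyl side and the methylene C5 on the allyl side. C7 carries a double bond to the terminal methylene C3, and it also carries a cyclopentyl ring, a saturated ring of five carbons that takes no part in the bond changes. On the allyl side C5 is joined to C2, which is doubly bonded to the terminal methylene C6. Apart from the cyclopentyl ring, the reacting carbons carry nothing but hydrogen.

The product `C1CCC([C:7](=[O:9])[CH2:3][CH2:6][CH:2]=[CH2:5])C1` is a ketone with a butenyl chain. To get there, C3-C6 forms and O9-C5 breaks. C7-O9 rises to a double bond, C5-C2 rises to a double bond, C3-C7 drops to a single bond, and C2-C6 drops to a single bond. At the transition state the reacting atoms form a ring of six atoms in the chair shape.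

What would one expect from the structures alone? The forecaster reasoned that the cyclopentyl group is a plain alkyl substituent and should shift the barrier only slightly from that of the parent ether. It reasoned that nothing on the allyl part would assist the cleavage, so the barrier should be that of a thermally accessible but not fast rearrangement. On the sequence, the forecaster argued that the two carbon ends would have to come close before the weaker carbon-oxygen bond gives way, so the carbon-carbon bond was expected to change before the carbon-oxygen bond. The forecaster judged the reaction to be exothermic but not strongly so, and the transition state should therefore be central. It pictured a single stage with one transition state and expected no intermediate.

Now the path itself, from the ether end to the ketone end. Two conventions come up front: the level is B3LYP-D3(BJ)/def2-SVP in the gas phase and the energies are given in electronic energy, unless something else is named; a barrier is counted from the minimum at the reactant end of the path. Also, bond orders are Wiberg bond orders in the IAO basis and charges are IAO charges.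

On the way up, the two things to watch are the distance between the methylene ends C3 and C6 and the link from O9 to C5: 26% into the stretch of the path in which the bonds change, the electronic energy at B3LYP-D3(BJ)/def2-SVP in the gas phase stands at 23.9 kcal/mol above the minimum at the reactant end of the path; C3-C6 is 2.48 Å long (bond order 0.16), O9-C5 is 1.72 Å long (0.68).

Next comes the top of the hill, and its location is quickly stated: the transition state lies at 41% of the stretch of the path in which the bonds change. The calculation finds there a barrier in electronic energy above the minimum at the reactant end of the path at B3LYP-D3(BJ)/def2-SVP in the gas phase that comes to 27.1 kcal/mol. A single-point energy on the same geometry gives a barrier in electronic energy above the minimum at the reactant end of the path at ωB97M-V/def2-TZVP//B3LYP-D3(BJ)/def2-SVP in the gas phase that comes to 31.8 kcal/mol. As for the height, the blind forecast of 27.0 kcal/mol for the barrier in electronic energy above the minimum at the reactant end of the path at B3LYP-D3(BJ)/def2-SVP in the gas phase was 0.1 kcal/mol too low, which counts as a hit. On the position of the saddle point, the blind forecast that the transition state would be central holds: judged by how far the bond changes have come, the transition state is central.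

How do the two sigma bonds stand relative to each other? At the top, O9-C5 is further along than C3-C6 at the transition state. Over the whole stretch, O9-C5 reaches half of its change at 40% of the stretch of the path in which the bonds change, and C3-C6 reaches half of its change at 54% of that stretch. Concerning the sequence, the blind forecast that C3-C6 would change before O9-C5 along the path has the numbers leaning against it: they put O9-C5 ahead, though not by enough on every measure for a firm call.

The forecast that the path would run in one stage holds: along the path the bonds change in one stage.

What remains is the ketone end of the path, where the same two distances are worth a final look: 97% into the stretch of the path in which the bonds change, the electronic energy at B3LYP-D3(BJ)/def2-SVP in the gas phase stands at 4.8 kcal/mol below the minimum at the reactant end of the path; C3-C6 is 1.65 Å long (bond order 0.92), O9-C5 is 2.39 Å long (0.04).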